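`C[O:5][C:3](C)(N)[C:6]#[N:2]`

Let us start with the bookkeeping, and you can follow it on the labelled structures. Two bonds have to be made: C3-N2 forms and O5-C6 forms. One bond has to go: C3-O5 breaks. The starting molecule is `C[O:5][C:3](C)(N)[C:6]#[N:2]`, and what comes out is `C[O:5][C:6]1=[N:2][C:3]1(C)N`.

What does that mean in words? In the reactant, C3 carries four groups: a methyl group, an amino group, the methoxy oxygen O5 and the cyano carbon C6. C6 is triply bonded to N2. In the product the methoxy group has left C3 and sits on C6. N2 is now tied to C3 as well as to C6, so a ring of three atoms has closed: C3, C6 and N2. The triple bond of the cyano group is drawn as a double bond in the product.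

Which atoms take part at the saddle point? There are four of them, C3, O5, C6 and N2, and at the saddle point these reacting atoms form a ring of four atoms.

Now you need an energy, and a convention comes with it. Throughout, the level is B3LYP-D3(BJ)/def2-SVP in the gas phase and the energies are given in electronic energy, unless something else is named; a barrier is counted from the minimum at the reactant end of the path.

How high is the climb for this methoxy shift with ring closure? The calculation gives a barrier of 52.9 kcal/mol in electronic energy above the minimum at the reactant end of the path at B3LYP-D3(BJ)/def2-SVP in the gas phase. And where does the path end? For the product end the calculation gives a reaction energy of 25.9 kcal/mol in electronic energy between the minima at the two ends of the path at B3LYP-D3(BJ)/def2-SVP in the gas phase.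

Here is the real topic of today. The structures of the saddle point and of the minima on both sides stay as they were optimised, and only the energies are worked out anew on them. How far does the barrier move when you change the level? Does the reaction energy move with it?

Take the nearest relative by name to begin with. The calculation gives a barrier of 52.3 kcal/mol in electronic energy above the minimum at the reactant end of the path at B3LYP/def2-SVP//B3LYP-D3(BJ)/def2-SVP in the gas phase. Against the starting value, in electronic energy in the gas phase, the change from B3LYP-D3(BJ)/def2-SVP to B3LYP/def2-SVP//B3LYP-D3(BJ)/def2-SVP moves the barrier, counted from the minimum at the reactant end of the path, by 0.7 kcal/mol, which counts as about the same. The reaction energy comes out as a reaction energy of 24.6 kcal/mol in electronic energy between the minima at the two ends of the path at B3LYP/def2-SVP//B3LYP-D3(BJ)/def2-SVP in the gas phase.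

Next in line you get a barrier of 61.0 kcal/mol in electronic energy above the minimum at the reactant end of the path at M06-2X/def2-TZVP//B3LYP-D3(BJ)/def2-SVP in the gas phase. Set beside the geometry's own level, in electronic energy in the gas phase, the change from B3LYP-D3(BJ)/def2-SVP to M06-2X/def2-TZVP//B3LYP-D3(BJ)/def2-SVP raises the barrier, counted from the minimum at the reactant end of the path, by 8.1 kcal/mol. For the two ends of the path the calculation gives a reaction energy of 26.7 kcal/mol in electronic energy between the minima at the two ends of the path at M06-2X/def2-TZVP//B3LYP-D3(BJ)/def2-SVP in the gas phase.

One level remains. What does it make of the same saddle point? The calculation gives a barrier of 58.3 kcal/mol in electronic energy above the minimum at the reactant end of the path at ωB97M-V/def2-TZVP//B3LYP-D3(BJ)/def2-SVP in the gas phase. With it comes a reaction energy of 27.8 kcal/mol in electronic energy between the minima at the two ends of the path at ωB97M-V/def2-TZVP//B3LYP-D3(BJ)/def2-SVP in the gas phase. And for the comparison you were waiting for, in electronic energy in the gas phase, the change from B3LYP-D3(BJ)/def2-SVP to ωB97M-V/def2-TZVP//B3LYP-D3(BJ)/def2-SVP raises the barrier, counted from the minimum at the reactant end of the path, by 5.4 kcal/mol.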